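Note to self, for when I come back to this one: read the drawn structures before touching any energy.

`Br[C:3]#[N+:4][O-:5]` has a bromine on C3. C3 is triple-bonded to N4, N4 carries the formal plus charge, and O5 carries the formal minus. `CC(C)(C)C(=O)[CH:6]=[CH2:8]` has its double bond between C6 and C8. C8 is a bare methylene end. C6 bears the carbonyl carbon, and that carbon bears a tert-butyl group.

C3 and O5 are the two ends that have to find the two ends of the double bond. Two bonds form in each case, C6-C8 drops to a single bond, C3-N4 drops to a double bond, and a five-membered ring closes. The whole fork is which end goes where. The substituted carbon at carbon path joins C3 to C6 and O5 to C8: `Br[C:3]#[N+:4][O-:5].CC(C)(C)C(=O)[CH:6]=[CH2:8]>>CC(C)(C)C(=O)[C@H:6]1[C:3](Br)=[N:4][O:5][CH2:8]1`. The substituted carbon at oxygen path joins C3 to C8 and O5 to C6: `Br[C:3]#[N+:4][O-:5].CC(C)(C)C(=O)[CH:6]=[CH2:8]>>CC(C)(C)C(=O)[C@@H:6]1[O:5][N:4]=[C:3](Br)[CH2:8]1`.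

What should the structures alone suggest? The forecaster reasoned that the ketone would draw electron density out of the double bond and that C8 would be the more exposed, more electron-poor end. It mistook C3 for the nucleophilic end and O5 for the electrophilic one, though in a nitrile oxide the oxygen is the nucleophilic end and the carbon the electrophilic one. On that mistaken premise, pairing C3 with C8 and O5 with C6 should match both ends at once. The forecaster argued that the bromine on C3 and the acyl group on C6 would approach each other if C3 joined C6. Joining O5 to C6 should keep the two apart. The forecaster expected that the substituted carbon at oxygen path would have the lower barrier. The forecaster judged that both effects would add up to a gap of definite size between the two barriers.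

Barriers are counted from the separated molecules; unless something else is named they are given in electronic energy, in the gas phase, at ωB97M-V/def2-TZVP//B3LYP-D3(BJ)/def2-SVP. The blind forecast that the substituted carbon at oxygen path would have the lower barrier holds: the barrier in electronic energy above the separated molecules at ωB97M-V/def2-TZVP//B3LYP-D3(BJ)/def2-SVP in the gas phase on the substituted carbon at oxygen path, 6.6 kcal/mol, is lower than that on the substituted carbon at carbon path, 9.6 kcal/mol. On the size of the gap, the blind forecast of 2.5 kcal/mol for the gap by which the substituted carbon at oxygen path would lie below the other, both barriers taken in electronic energy above the separated molecules at ωB97M-V/def2-TZVP//B3LYP-D3(BJ)/def2-SVP in the gas phase, came out 0.5 kcal/mol too small, which counts as a hit.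

Now the saddle points themselves. In both, the reacting atoms form a ring of five atoms, and the ketone's carbonyl group is s-cis to the reacting C6-C8 double bond. By bond order is meant the Wiberg bond order in the IAO basis, by charge the IAO charge, at B3LYP-D3(BJ)/def2-SVP. Take the path with C3 joined to C6: its saddle point shows 2.33 Å for C3-C6 and 2.23 Å for O5-C8 at the transition state of the substituted carbon at carbon path. O5-C8 and C3-C6 are about equally far along at the transition state of the substituted carbon at carbon path. The rival saddle point, with C3 joined to C8, has 2.24 Å for C3-C8 and 2.50 Å for O5-C6 at the transition state of the substituted carbon at oxygen path. As for the position on the path, the transition state is early in both paths.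

Setting the two paths side by side, the barrier in electronic energy above the separated molecules at ωB97M-V/def2-TZVP//B3LYP-D3(BJ)/def2-SVP in the gas phase of the substituted carbon at oxygen path lies 3.0 kcal/mol below that of the substituted carbon at carbon path. The substituted carbon at oxygen path is favoured over the substituted carbon at carbon path, of the paths computed.

What sets the two saddle points apart? Start with the two ends of the bromine-bearing molecule. At the carbon end, the charge on C3 at the transition state of the substituted carbon at carbon path, -0.12 e, and that at the transition state of the substituted carbon at oxygen path, -0.11 e, are about the same. At the oxygen end, the charge on O5 at the transition state of the substituted carbon at carbon path, -0.27 e, is more positive than that at the transition state of the substituted carbon at oxygen path, -0.30 e. Next, the two carbons of the former double bond. The path joining C3 to C6 carries -0.21 e on C6 at the transition state of the substituted carbon at carbon path and -0.20 e on C8. The path joining C3 to C8 carries -0.17 e on C6 at the transition state of the substituted carbon at oxygen path and -0.25 e on C8.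

With the rings closed, the reaction energy in electronic energy between the separate, relaxed molecules of the two sides at ωB97M-V/def2-TZVP//B3LYP-D3(BJ)/def2-SVP in the gas phase on the substituted carbon at oxygen path, -57.3 kcal/mol, is lower than that on the substituted carbon at carbon path, -54.9 kcal/mol. As a check on how far the barriers hang on the level of theory, the barrier in electronic energy above the separated molecules at B3LYP-D3(BJ)/def2-SVP in the gas phase on the substituted carbon at oxygen path, 1.4 kcal/mol, is lower than that on the substituted carbon at carbon path, 4.6 kcal/mol.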